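`C[C@@H:5](c1ccccc1)/[CH:2]=[CH:7]\[CH:6]=[CH2:3]`

Two bonds to hydrogen carry this step. H5-C5 breaks, and H5-C3 forms. The hydrogen leaves the carbon that bears the methyl group and the phenyl ring, and it arrives at the methylene end of the chain.

What lies between these two carbons? In the reactant `C[C@@H:5](c1ccccc1)/[CH:2]=[CH:7]\[CH:6]=[CH2:3]` the chain runs from C5 through C2, C7 and C6 to C3, with double bonds drawn at C2-C7 and C6-C3. In the product `C/[C:5](c1ccccc1)=[CH:2]\[CH:7]=[CH:6]/[CH3:3]` the double bonds stand one place over. C5-C2 rises to a double bond and C7-C6 rises to a double bond, while C2-C7 drops to a single bond and C6-C3 drops to a single bond. C3 becomes a methyl carbon, and C5 becomes an alkene carbon still attached to the phenyl ring.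

At which level were the geometries found? The saddle point and the minima on both sides were optimised at B3LYP-D3(BJ)/def2-SVP in the gas phase. Every other level enters as a single point on those geometries.

How high is the barrier, and how does the number move when the level changes? A convention is needed before any energy is named: energies are given in electronic energy at B3LYP-D3(BJ)/def2-SVP in the gas phase, unless something else is named, and a barrier is counted from the reactant at its lowest located minimum.

What do the levels give for the climb? According to the calculation, on the geometries optimised at B3LYP-D3(BJ)/def2-SVP, the saddle point's and those of the minima on both sides, the barrier in electronic energy above the reactant at its lowest located minimum in the gas phase comes to 34.5 kcal/mol at B3LYP/def2-SVP, 36.3 kcal/mol at M06-2X/def2-TZVP and 32.6 kcal/mol at B3LYP-D3(BJ)/def2-SVP.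

What do they give for the energy between the two sides? The calculation gives a reaction energy of -8.1 kcal/mol in electronic energy between the separate, relaxed molecules of the two sides at B3LYP/def2-SVP//B3LYP-D3(BJ)/def2-SVP in the gas phase. Next it gives a reaction energy of -7.4 kcal/mol in electronic energy between the separate, relaxed molecules of the two sides at B3LYP-D3(BJ)/def2-SVP in the gas phase. Then it gives a reaction energy of -5.7 kcal/mol in electronic energy between the separate, relaxed molecules of the two sides at M06-2X/def2-TZVP//B3LYP-D3(BJ)/def2-SVP in the gas phase.

What is the dispersion term's share in the barrier? The calculation finds that at B3LYP-D3(BJ)/def2-SVP, in electronic energy, the D3(BJ) dispersion term lowers the barrier, counted from the reactant at its lowest located minimum, by 1.9 kcal/mol.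

And what is the shift on changing both functional and basis set? The calculation finds that going from B3LYP-D3(BJ)/def2-SVP to M06-2X/def2-TZVP//B3LYP-D3(BJ)/def2-SVP, in electronic energy in the gas phase, raises the barrier, counted from the reactant at its lowest located minimum, by 3.7 kcal/mol.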